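Take the step as drawn, and read off for yourself which groups surround the reacting atoms: `n1c2N(CC)c3ncccc3-c3n(-c2c([c:2]c1OC[CH:3]=[CH2:9])C)c(C)cn3>>Cc1c2-n3c(C)cnc3-c3c(N(CC)c2nc2OC[CH:3][CH2:9][c:2]21)nccc3`. C2 is the ring carbon that carries the radical centre. On one side of C2 you find the ring carbon bearing the oxygen of the allyl group; on the other side you find the ring carbon bearing a methyl group. From that oxygen, a methylene group runs to C3, and C3 is double-bonded to the terminal carbon C9. The drawing shows a six-membered ring closure by an aryl radical on an allyl group.

Which bonds have to change? Compare the two drawings. In the product, C9 is bonded to C2, and C3 is the radical centre. C9-C2 forms, and as drawn nothing breaks. C9-C3 turns into a single bond.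

Now you can ask two questions about the transition state. How far apart are the two carbons of the new bond there? And what has happened to the double bond? The calculation returns C9-C2 at 2.32 Å at the transition state, and for the new bond in the product C9-C2 at 1.51 Å at the product end. Now put the three pictures of the other bond side by side: C9-C3 at 1.32 Å in the path's first minimum, C9-C3 at 1.35 Å at the saddle and C9-C3 at 1.48 Å at the end of the path.

Next come the energies. Here, gas-phase electronic energy is meant, counted from the starting minimum. A neural network potential named OrbMol v2 yielded both geometries and energies. How high is the climb? You are looking at a 6.0 kcal/mol barrier. And where does the step finish? The computation yields a -39.0 kcal/mol reaction energy between the path's two minima. The barrier comes from one initial conformer. The potential stands in for ωB97M-V with def2-TZVPD.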